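Look at the groups on the reacting atoms in `CSc1ccc([N:3]=[N+:6]=[N-:5])cc1.FC(F)(F)[C:9]#[N:7]>>CSc1ccc(-[n:3]2[n:6][n:5][n:7][c:9]2C(F)(F)F)cc1`. The step drawn here, read from left to right, is a 1,3-dipolar cycloaddition of an organic azide to a cyano group.

What does the azide carry? Its chain of three nitrogens, N3, N6 and N5, is bonded through N3 to a benzene ring, and para to N3 that ring bears a methylthio group. N6 carries the formal positive charge and N5 the formal negative charge, and N5 has no substituent at all. And the other molecule? Its cyano carbon, C9, is bonded to a trifluoromethyl group, while N7 at the far end of the triple bond bears nothing further.

Which bonds change? Two bonds form: N3-C9, which joins the aryl-bearing nitrogen of the azide to the cyano carbon, and N5-N7, which joins the bare end of the azide to the cyano nitrogen. C9-N7, drawn as a triple bond in the reactant, is a ring bond in the product, and N3-N6 and N6-N5, drawn as double bonds in the azide, are ring bonds there too. What is new in the product? A five-membered ring of four nitrogens and one carbon, in which N3 bears the aryl group and C9 the trifluoromethyl group, and the formal charges of the azide are gone.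

B3LYP-D3(BJ)/def2-SVP, gas phase, for energies, geometries and harmonic frequencies alike; in this class two molecules meet at the saddle point, and both barriers count from the separated molecules. To the electronic barrier is added the change in zero-point energy, the energy that a molecule's vibrations keep even at absolute zero. In electronic energy the barrier is 14.7 kcal/mol, with zero-point energy 15.4 kcal/mol: this step's correction comes to +0.7 kcal/mol. 31 of this class's steps give a median correction of +0.9 kcal/mol; their middle four fifths span +0.7 kcal/mol to +1.1 kcal/mol; the step told here lies at the lower end of that range. An estimate for a further step of the class: its electronic barrier and 0.9 kcal/mol on top, give or take 0.2 kcal/mol; at least four counted steps in five bear that out. Checked on this step itself: 15.6 kcal/mol from the rule, 15.4 kcal/mol from the calculation, a distance of 0.2 kcal/mol, inside the margin.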